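The forecaster in this case could see the structures, the bonds that change, the level and the medium; it could see no number of the calculation. No barrier, length or bond order was in view. The step as drawn is `C=C[C:8]#[N+:3][O-:9].CC(=O)[C:2]1=[CH:4]C(=O)C=CC1=O>>C=C[C:8]1=[N:3][O:9][C@H:4]2C(=O)C=CC(=O)[C@@:2]12C(C)=O`.

As drawn, from left to right, this step is a 1,3-dipolar cycloaddition of a nitrile oxide to an alkene.

Partner A is `C=C[C:8]#[N+:3][O-:9]`, which bears N3, C8 and O9, and partner B is `CC(=O)[C:2]1=[CH:4]C(=O)C=CC1=O`, which bears C2 and C4. In partner A, C8 is triply bonded to N3, N3 carries O9, and a vinyl group stands on C8. N3 bears a formal positive charge and O9 a formal negative one. In partner B, C2 and C4 are joined by a double bond within a six-membered ring. That ring also holds two ketone carbonyls, one next to C2 and one next to C4, and a further carbon-carbon double bond. C2 bears an acetyl group, and C4 bears a hydrogen. In the product C8 is bonded to C2 and O9 to C4, so a five-membered ring closes and is fused to the six-membered ring. Two bonds form, C8-C2 and O9-C4. C2-C4 drops to a single bond, and C8-N3 drops to a double bond. C2 ends with four carbon neighbours.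

The forecaster reasoned that the two ketone carbonyls and the acetyl group on C2 should make the double bond of partner B strongly electron-poor. It expected such a double bond to react readily with partner A. It also expected some added cost in the barrier at C2, which would become quaternary. The forecaster mistook the carbon end of partner A for the nucleophilic end, which in a nitrile oxide is the oxygen, and so argued that the carbon end should lead the bonding to the electron-poor C2. C8-C2 was therefore expected to be the shorter of the two forming bonds at the transition state, and O9-C4 was expected to remain the longer. The forecaster reasoned that a strongly exothermic step should have an early transition state, with both forming bonds still distant from their final lengths.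

The calculation locates a saddle point with a single imaginary frequency of 389i cm-1. The path runs in one stage, and along the path O9-C4 and C8-C2 change together.

How high is the climb to that saddle point? Unless something else is named, barriers are counted from the separated molecules and given in electronic energy, in the gas phase, at ωB97M-V/def2-TZVP//B3LYP-D3(BJ)/def2-SVP. A first figure is a 3.3 kcal/mol barrier at B3LYP-D3(BJ)/def2-SVP in the gas phase, in electronic energy, above the separated molecules. The figure that carries the comparison is a 7.0 kcal/mol barrier at ωB97M-V/def2-TZVP//B3LYP-D3(BJ)/def2-SVP in the gas phase, in electronic energy, above the separated molecules. The blind forecast of 11.5 kcal/mol for the barrier in electronic energy above the separated molecules at ωB97M-V/def2-TZVP//B3LYP-D3(BJ)/def2-SVP in the gas phase proved 4.5 kcal/mol too high. Across the step as a whole, the calculation gives a reaction energy of -40.3 kcal/mol at ωB97M-V/def2-TZVP//B3LYP-D3(BJ)/def2-SVP in the gas phase, in electronic energy, between the separate, relaxed molecules of the two sides.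

The two partners can also be looked at apart. The electronic distortion energy of partner A at B3LYP-D3(BJ)/def2-SVP in the gas phase, 21.5 kcal/mol, is larger than that of partner B, 5.8 kcal/mol. The calculation also reports an electronic interaction energy of -23.9 kcal/mol between the two distorted partners at the transition state at B3LYP-D3(BJ)/def2-SVP in the gas phase. Turning to the frontier orbitals of the separated partners, partner A offers the HOMO of partner A at -6.7 eV at B3LYP-D3(BJ)/def2-SVP, and partner B offers the LUMO of partner B at -4.1 eV at B3LYP-D3(BJ)/def2-SVP. The gap from the HOMO of partner A to the LUMO of partner B at B3LYP-D3(BJ)/def2-SVP, 2.7 eV, is smaller than the gap from the HOMO of partner B to the LUMO of partner A at B3LYP-D3(BJ)/def2-SVP, 5.8 eV.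

Bond orders are Wiberg bond orders in the IAO basis and charges are IAO charges, at B3LYP-D3(BJ)/def2-SVP. Between the partners, partner A has given up 0.10 e of charge at the transition state, and partner B has taken up 0.10 e of charge at the transition state.

Now the geometry of the forming ring. The optimised structure has a C8-C2 distance of 2.21 Å at the transition state, against a C8-C2 distance of 1.54 Å at the product end of the path. The blind forecast of 2.25 Å for C8-C2 at the transition state proved 0.04 Å too long, which counts as a hit. The other new bond shows an O9-C4 distance of 2.10 Å, against an O9-C4 distance of 1.45 Å at the product end of the path. The blind forecast of 2.45 Å for O9-C4 at the transition state proved 0.35 Å too long. The guess that C8-C2 would be the shorter forming bond did not hold.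

The same structure carries a C8-C2 bond order of 0.29 and an O9-C4 bond order of 0.32. For three bonds already present in the partners, the calculation has a C8-N3 bond order of 2.05, a C2-C4 bond order of 1.42 and an N3-O9 bond order of 1.38. C8-C2 has made 30% of its change in bond order, and O9-C4 has made 34% of its change in bond order. At the transition state, O9-C4 and C8-C2 are about equally far along, and the calculation gives a synchronicity of 0.94 at the transition state. The two forming bonds have made 32% of their change in bond order on average at the transition state. On the position of the saddle point along the path, the blind forecast that the transition state would be early holds: the saddle point is early.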